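`CO[C@@H:1]1[C:6](=O)[CH:3]=[C:9]1c1ccc(Br)cc1`

The bonds to look at today are C6-C1, C6-C3, C9-C1 and C3-C9, and here they are in the reaction as drawn: `CO[C@@H:1]1[C:6](=O)[CH:3]=[C:9]1c1ccc(Br)cc1>>CO/[CH:1]=[C:9](\c1ccc(Br)cc1)[CH:3]=[C:6]=O`.

Which of them is broken outright? Look at the left side. C1, C6, C3 and C9 make up a four-membered ring. C1 carries the methoxy group and one hydrogen, C6 is the carbonyl carbon, C3 carries one hydrogen, and C9 carries the para-bromophenyl ring. C3 and C9 share the double bond of that ring.

Now read the right side from one end: the methoxy group on C1, a double bond to C9, the aryl ring on C9, a single bond to C3, then a double bond to C6 and a double bond to oxygen. C1 and C6 stand at opposite ends of an open chain, so C6-C1 breaks, and it is the one bond that breaks.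

Does any new bond form between atoms that were apart? No. The other three bonds stay in place and change their order. C3-C9 drops to a single bond. C9-C1 rises to a double bond. C6-C3 rises to a double bond as well, and C6 keeps its oxygen, so C6 ends up with two double bonds: that is a ketene.

Where do the electrons go? Two pairs are in play, the pair of C6-C1 and the extra pair of C3-C9. As drawn, they reappear as the extra pairs of C9-C1 and C6-C3. The bromine, the aryl ring and the methoxy group come along with all their bonds intact, and neither side carries a formal charge.

How high is the barrier to this change?

Energies are electronic, at B3LYP-D3(BJ)/def2-SVP; the barrier is counted from the minimum at the reactant end of the path; each number in a solvent rests on single points at the gas-phase geometries and is set against the gas phase; 0.5 kcal/mol or less counts as about the same.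

For this opening of the ring the calculation finds a barrier of 21.9 kcal/mol in the gas phase.

For acetonitrile, the conductor-like model raises the barrier by 1.0 kcal/mol; SMD raises it by 1.2 kcal/mol.

For toluene, the conductor-like model raises the barrier by 0.5 kcal/mol; SMD raises it by 0.9 kcal/mol: the first counts as about the same as in the gas phase.

Between the two solvents in the conductor-like model the barrier differs by 0.5 kcal/mol, which counts as about the same.

The charges are IAO charges.

The labelled atoms are the ring carbons C1, C3, C6 and C9 as drawn in the reactant, and the bonds that change at them are C6-C1, which breaks, C6-C3 and C9-C1, which each rise to a double bond, and C3-C9, which drops to a single bond.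

The labelled atoms bear about as much charge, whatever its sign, at the transition state as at the reactant end of the path.

Take 100 steps computed alike whose labelled atoms bear about as much charge, signs aside, at the transition state: acetonitrile in the conductor-like model lowers the barrier in 48 of them, leaves it about the same in 35 and raises it in 17; this step is among the 17 with the higher barrier; in SMD acetonitrile raises this step's barrier.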